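The question is which bonds the step `c1n[cH:7][n:9][n:8][cH:1]1.CN(C)C(=O)[C:2]#[CH:4]>>CN(C)C(=O)[c:2]1[cH:7]nc[cH:1][cH:4]1.[N:8]#[N:9]` makes and breaks, and what stands on each side of it.

C1-C4 and C7-C2 have to be made, and C1-N8 and N9-C7 have to be broken. The step drawn here, read from left to right, is a Diels-Alder reaction of a triazine or pyridazine with an alkyne in which dinitrogen leaves in the same kinetic step. From the saddle point the path followed at this level leads down to the aromatic ring and dinitrogen and passes the bicyclic adduct's geometry without stopping at a minimum.

On the left stands the triazine, a six-membered ring of three carbons and three nitrogens. N8 and N9 are bonded to each other in that ring; the other neighbour of N8 is C1, and the other neighbour of N9 is C7. C7 is also bonded to the unlabelled ring nitrogen, and C1 to the unlabelled ring carbon, which closes the ring to that nitrogen. C1 and C7 each bear one hydrogen. The partner is an alkyne with a triple bond between C2 and C4: C4 is its terminal carbon and bears one hydrogen, and C2 bears the carbonyl carbon of a dimethylamide group. On the right stand two molecules. One is a pyridine, a six-membered ring whose atoms in order are C2, C7, the ring nitrogen, the unlabelled ring carbon, C1 and C4; the dimethylamide group stands on C2. The other is dinitrogen, N8 and N9 joined by a triple bond.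

Each reaction energy is taken between the separate, relaxed molecules of the two sides; the energies are electronic, in the gas phase; the geometries come from B3LYP-D3(BJ)/def2-SVP and stay the same at both levels. For this step the calculation gives a reaction energy of -100.3 kcal/mol at B3LYP-D3(BJ)/def2-SVP and of -99.2 kcal/mol at B3LYP-D3(BJ)/def2-TZVP: a shift of +1.1 kcal/mol. In this class, with 156 steps counted, the shift has its median at +1.0 kcal/mol; 0.0 kcal/mol to +1.7 kcal/mol holds eight of ten; among those counted, this step lies inside that span. For a further step of this class, add 1.0 kcal/mol to its reaction energy at B3LYP-D3(BJ)/def2-SVP to estimate the one at B3LYP-D3(BJ)/def2-TZVP, give or take 1.0 kcal/mol (how far the span above reaches from its median); what the margin covers is the shift's spread among the counted steps, not the error of either level. This step by the rule: -100.3 kcal/mol plus 1.0 kcal/mol comes to -99.3 kcal/mol; the value computed at B3LYP-D3(BJ)/def2-TZVP is -99.2 kcal/mol, 0.1 kcal/mol away, inside the margin.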